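`FC(F)(F)[C:3]1=[N:4][C@@H:6](c2ccncc2)[CH2:9]1>>FC(F)(F)[C:3](/[N:4]=[CH:6]/c1ccncc1)=[CH2:9]` and `CCC(=O)[C@H:6]1[CH2:9][C:3](C(F)(F)F)=[N:4]1>>CCC(=O)/[CH:6]=[N:4]/[C:3](C(F)(F)F)=[CH2:9]`

Each of the two reactions drawn here, read from left to right, is a four-electron ring opening of a 1-azetine.

Common to the 4-pyridyl member and the propanoyl member is a four-membered ring that holds one nitrogen atom and bears a trifluoromethyl group. Its atoms run C3, N4, C6, C9 and back to C3. C3 carries the trifluoromethyl group and is double-bonded to N4; C9 is a methylene carbon; C6 is a stereocentre that carries one hydrogen and the group that differs. The bond changes are the same in the two reactions. C9-C6 breaks, and no new bond forms between atoms not already joined. C9-C3 rises to a double bond, N4-C6 rises to a double bond, and C3-N4 drops to a single bond. The one group that is changed stands on C6, an atom of the breaking bond. In the 4-pyridyl member, C6 is joined to a pyridine ring through the carbon opposite that ring's nitrogen. In the propanoyl member, C6 is joined to the carbonyl carbon of a propanoyl group. Each product is an open chain running C9, C3, N4, C6: C9 is a terminal methylene, C3 keeps the trifluoromethyl group, and C6 keeps one hydrogen and the varied group.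

The kind of energy and the level stay the same throughout: electronic energy, at B3LYP-D3(BJ)/def2-SVP; gaps of 1.0 kcal/mol or less are left uncalled; both media use one set of geometries, optimised in the gas phase; either member's barrier starts from the reactant at its lowest located minimum.

For the 4-pyridyl member the barrier in the gas phase is 27.2 kcal/mol, for the propanoyl member it is 31.7 kcal/mol; between the two lies a gap of 4.5 kcal/mol, the 4-pyridyl member being the lower.

In a conductor-like polarizable continuum model of toluene the barrier is 27.4 kcal/mol for the 4-pyridyl member and 31.6 kcal/mol for the propanoyl member: the 4-pyridyl member has the lower barrier, by 4.2 kcal/mol.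

The barriers move by +0.2 kcal/mol for the 4-pyridyl member and by -0.1 kcal/mol for the propanoyl member between the gas phase and the conductor-like model of toluene; the gap between the two, counted as the propanoyl member's barrier less the 4-pyridyl member's, changes from +4.5 kcal/mol to +4.2 kcal/mol, by 0.3 kcal/mol.

For the 399 pairs counted in this class, which 336 reactions make up, 0.2 kcal/mol is the median size of a barrier's move and 0.2 kcal/mol that of a gap's; eight of ten gaps move by 0.5 kcal/mol or less; where the gap is called in the gas phase, in 266 pairs, the order holds in the conductor-like model of toluene in 256, turns in none and is too close to call in 10; the count takes in this pair too.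

Should a further pair of this class come up, the estimate of the gap in the conductor-like model of toluene is the gap in the gas phase, to within 0.5 kcal/mol in eight cases of ten; a barrier's own median move, 0.2 kcal/mol, does not exceed a gap's 0.2 kcal/mol; these numbers leave aside how near the continuum model comes to the truth.

This pair's gap moves by 0.3 kcal/mol, within the allowance of 0.5 kcal/mol; the 4-pyridyl member has the lower barrier in the gas phase and in the conductor-like model of toluene alike: the order holds.

How often such an estimate holds was counted on some computed cases of the class; for further cases it may hold less often.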